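For the step `O1c2[c:2]([O-:8])c(C)ccc2C[C@H](c2ccccc2)C1.[CH3:6][Br:3]>>c1([C@@H]2COc3[c:2](c(ccc3C2)C)[O:8][CH3:6])ccccc1.[Br-:3]`, in which the substrate meets the bromomethane, how high is the barrier and how long are the two changing bonds at the transition state?

The forecaster pictured O8 attacking C6 from the side opposite the departing bromide in a single step. The drawing shows a displacement of halide from an alkyl halide by an aryloxide. In the substrate O8 bears the negative charge and is bonded to ring carbon C2, and in the bromomethane C6 bears Br3. O8-C6 forms and C6-Br3 breaks.

The forecaster reasoned that the barrier should be the climb from a stabilised well of the two partners, and not from separated partners. It judged that the oxygen would be much less reactive than a simple alkoxide because its charge would be spread into the ring. The forecaster reasoned that the neighbouring ether oxygen should withdraw some electron density. It assumed that the ring methyl group and that ether oxygen would have only a small effect at a methyl carbon. The distant phenyl-bearing ring was thought to have almost no influence. Bromide should be a good leaving group, and forming the aryl ether should be clearly exothermic. The forecaster inferred its figure for the barrier from these points.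

The forecaster argued that a clearly exothermic step should favour a somewhat early transition state. It expected C6-Br3 to be stretched from its normal length and O8-C6 to remain long. It reasoned that a weaker nucleophile would have to come fairly close before bromide left.

Now the calculation. Coordinates and energies were computed with a neural network potential named OrbMol v2. Energies are gas-phase electronic energy, measured from the complex of the two partners, where nothing else is named. The climb comes out as a barrier of 10.6 kcal/mol. The blind guess of 13.0 kcal/mol for the barrier turned out 2.4 kcal/mol too high. One initial conformer stands behind the barrier.

At the methyl carbon the computed structure shows O8-C6-Br3 at 177° in the transition structure. GFN2-xTB supplied both the charges and the Wiberg bond orders. For the bonds at the reacting centre, the calculation reports O8-C6 with a bond order of 0.34 at the transition state, C6-Br3 with a bond order of 0.55 and C2-O8 with a bond order of 1.30. As for charge, the substrate has given up charge at the saddle point, and the bromomethane has taken up charge at the saddle point.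

On the carbon-bromine side, the optimised structures have C6-Br3 at 1.97 Å at the path's reactant end and C6-Br3 measuring 2.36 Å at the transition state. The forecast of 2.32 Å for C6-Br3 proved 0.04 Å too short. The carbon-oxygen bond being made appears with O8-C6 of length 1.44 Å at the end of the path and O8-C6 measuring 2.03 Å in the transition structure. The guess of 2.00 Å for O8-C6 proved 0.03 Å too short. The potential approximates ωB97M-V/def2-TZVPD.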